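In `CC[S:5][O:8][CH2:9][C:2]#[C:3]c1ccccc1>>CC[S@@:5](=[O:8])[C:3](c1ccccc1)=[C:2]=[CH2:9]`, C3-S5 forms and C9-O8 breaks. The step drawn here, read from left to right, is a [2,3]-sigmatropic rearrangement of a propargylic sulfenate to an allenyl sulfoxide. The reactant `CC[S:5][O:8][CH2:9][C:2]#[C:3]c1ccccc1` is an open chain built around a divalent sulfur atom, S5, which bears an ethyl group and O8. O8 is bonded in turn to the methylene carbon C9, and C9 to the alkyne carbon C2. The triple bond runs from C2 to C3, and C3 carries a phenyl ring attached directly to the alkyne. The reacting atoms are five, S5, O8, C9, C2 and C3, and they lie along the chain in that order, with S5 and C3 at its two ends. At the saddle point these atoms form a ring of five atoms. No bond of the ethyl group or of the phenyl ring changes in the step. The product `[CH2:9]=[C:2]=[C:3](c1ccccc1)[S@:5](=[O:8])CC` is an isomer of the reactant, and neither structure is drawn with a formal charge. New in it are the C3-S5 bond, a double bond between O8 and S5, and a double bond between C2 and C9, while C3-C2, a triple bond in the reactant, is a double bond here. S5 now bears the ethyl group, O8 and C3, and it is drawn with a defined configuration. C3 bears the phenyl ring and S5, and C9 is the methylene end of the allene. Gas phase, electronic energies, barriers from the reactant at its lowest located minimum; the geometries come from B3LYP-D3(BJ)/def2-SVP. The barrier of this step: 21.7 kcal/mol at B3LYP-D3(BJ)/def2-SVP; 22.9 kcal/mol at ωB97M-V/def2-TZVP; the move, +1.2 kcal/mol. Of its class 65 steps are computed alike: for them that move has a median of +1.4 kcal/mol, and eight of ten lie between 0.0 kcal/mol and +2.8 kcal/mol: this step lies inside that span. What to allow for on a next step of this class computed alike: 1.4 kcal/mol around the barrier at B3LYP-D3(BJ)/def2-SVP with the class's median added, as in eight of ten or more of these steps. For this step too the sum came within the allowance: 23.1 kcal/mol, 0.2 kcal/mol from its barrier at ωB97M-V/def2-TZVP; taken as it is, the barrier at B3LYP-D3(BJ)/def2-SVP misses that at ωB97M-V/def2-TZVP by 1.2 kcal/mol; this step is itself among the 65 steps counted.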